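Worked step, for later me: `C1CC(CCC1)NC(C[C@H]1[N:2](CC(C)(C)OC1=O)CC)=O.C[CH2:5][Br:7]>>CC[N+:2]1([CH2:5]C)[C@H](CC(=O)NC2CCCCC2)C(OC(C1)(C)C)=O.[Br-:7]`. N2 is a ring nitrogen carrying three carbons: an ethyl group, a ring methylene and a ring methine. That methine also bears the ester carbonyl of the ring and a side chain, a methylene joined to an amide whose nitrogen holds a cyclohexyl group. The ring has six atoms, one of them the ester oxygen. Next to the ring methylene stands a carbon with two methyl groups. C5 in the bromoethane carries a methyl group, two hydrogens and Br7. Between the two sides, N2-C5 forms and C5-Br7 breaks. In the product N2 holds four carbons and a formal positive charge, and Br7 stands alone as bromide.

As drawn, the step is a displacement of halide from an alkyl halide by a tertiary amine.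

How large is the barrier, and which barrier do I mean? In which kind of energy, and counted from where?

For a number I need a setting: energies are gas-phase electronic energy, measured from the isolated molecules, except where stated. The source of geometries and energies is OrbMol v2, which is a neural network potential. For the bare electronic energy, the calculation gives a barrier that comes to 25.7 kcal/mol above the isolated molecules, in electronic energy. The path started from one starting conformer.

Now the kind of energy, and the one to look at next is free energy. Low modes after Grimme means that each vibration's entropy lies between that of a harmonic oscillator and that of a free rotor, the softer the vibration the closer to the rotor, while zero-point energy and enthalpy stay harmonic. With that treatment, on the scale of free energy (low modes after Grimme, 298 K, 1 atm), the barrier from the separated molecules is 14.4 kcal/mol higher than in electronic energy. The step then stands at a barrier that comes to 40.1 kcal/mol above the isolated molecules, in free energy.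

Now the zero of the count. Two partners offer two zeros: the molecules apart, or the two held as one unit. From the complex of both partners the electronic barrier is 4.2 kcal/mol higher than from the separated molecules. Written out, that second count is a barrier that comes to 29.9 kcal/mol above the complex of the two partners, in electronic energy. Its free-energy counterpart is a barrier that comes to 32.6 kcal/mol above the complex of both partners, in free energy. The potential was trained to match ωB97M-V/def2-TZVPD.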